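In `C[N+:2](C)(C)[N-:3][C:6](=[O:5])[CH2:8]c1ccccc1F>>C[N:2](C)C.Fc1ccccc1[CH2:8][N:3]=[C:6]=[O:5]`, the bond to make is C8-N3, and the bonds to break are C8-C6 and N3-N2. As drawn, from left to right, this step is a Curtius-type rearrangement of an N-acyl aminimide, the carbon group passing from the acyl carbon to nitrogen as the tertiary amine leaves. The reactant `C[N+:2](C)(C)[N-:3][C:6](=[O:5])[CH2:8]c1ccccc1F` carries two formal charges on neighbouring atoms and none overall. N2 is the positive centre, with three methyl groups and N3 as its four partners. N3 is the negative centre, bonded to N2 and to the acyl carbon C6. C6 has three partners: N3, the carbonyl oxygen O5 and the methylene carbon C8. C8 carries, besides its two hydrogens, a benzene ring, and a fluorine stands on the ring carbon next to the one that bears C8. Two molecules come out of the step. One is trimethylamine, `C[N:2](C)C`: N2 leaves N3, keeps its three methyl groups and ends with no formal charge. The other is the isocyanate `[O:5]=[C:6]=[N:3][CH2:8]c1ccccc1F`, which has no formal charge either. C8 passes from C6 to N3 and takes the fluorinated ring with it. C6-N3 rises to a double bond. N3 ends with two partners, C8 and C6, and C6 ends with two, N3 and O5. A barrier is counted from the reactant at its lowest located minimum; no structure was relaxed in a solvent model: each such model acts on the gas-phase geometries as they are; the level is B3LYP-D3(BJ)/def2-SVP throughout, and the kind of energy is electronic. For this step the calculation gives a barrier of 31.2 kcal/mol in the gas phase and of 36.6 kcal/mol in a conductor-like polarizable continuum model of acetonitrile; that makes a shift of +5.4 kcal/mol. Among the steps counted for the class, 33 in all, the shift of the barrier has +5.1 kcal/mol as its median and +4.3 kcal/mol to +6.0 kcal/mol as the span of eight in ten; this step, itself counted, lies within that span. If a further step of this class is in question, the estimate of the barrier in the conductor-like model of acetonitrile is the value in the gas phase plus 5.1 kcal/mol, the margin being 0.9 kcal/mol, the farthest that the span runs from its median; no error of a continuum model is in that margin, only the spread of the shift. With this step's own numbers the rule reads 31.2 kcal/mol plus 5.1 kcal/mol, or 36.3 kcal/mol; computed in the conductor-like model of acetonitrile, the barrier is 36.6 kcal/mol, and that leaves 0.3 kcal/mol, inside the margin; with nothing added the gap would be 5.4 kcal/mol.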